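Which bonds have to be made and broken in `COC/[CH:2]=[CH:7]/[CH2:8][N:4]=[N+:6]=[N-:5]>>COC[C@H:2]([CH:7]=[CH2:8])[N:5]=[N+:6]=[N-:4]`?

The step drawn here, read from left to right, is a [3,3]-sigmatropic shift of an allylic azide (Winstein rearrangement).

N5-C2 has to form and N4-C8 has to break. In the reactant, the azide group is bonded through N4 to C8, a methylene carbon. N6 is its central atom, with the formal positive charge, and N5 is its free end, with the formal negative charge. C8 is joined to C7, and C7-C2 is a double bond. C7 and C2 each bear one hydrogen, and C2 also bears the methoxymethyl group. In the step, C7-C2 drops to a single bond and C8-C7 rises to a double bond. In the product, C2 is a stereocentre bearing the azide group through N5, C8 is a terminal methylene end, and N4 is the free end of the azide group, with the formal negative charge.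

One level throughout, B3LYP-D3(BJ)/def2-SVP, gas phase, geometries and harmonic frequencies included; in this class one molecule passes through the saddle point; each barrier is taken from the reactant at its lowest located minimum. A barrier with zero-point energy is the electronic barrier plus the change in the energy that vibrations retain at absolute zero. This step's barrier: 23.0 kcal/mol in electronic energy, 21.9 kcal/mol with zero-point energy; the correction is -1.1 kcal/mol. 71 steps counted for the class: a median correction of -1.4 kcal/mol, four in five between -1.6 kcal/mol and -1.1 kcal/mol; this step's correction lies at the upper end of that range. To estimate a further step of this class, take 1.4 kcal/mol off its electronic barrier and expect to be within 0.3 kcal/mol, as for at least four in five counted steps. Checked on this step itself: 21.6 kcal/mol from the rule, 21.9 kcal/mol from the calculation, a distance of 0.3 kcal/mol, inside the margin.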